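`C[N-:4][N+:1]#[C:2]C(F)(F)F.CC(=O)N[CH:7]=[CH2:6]`

How far along its path does the saddle point of this step lie, and where does that stand among the steps of its class?

Let us begin with the ring of reacting atoms: at the saddle point five atoms stand in it, N4, N1, C2, C6 and C7, and every bond that changes joins two of them. The reaction as drawn is `C[N-:4][N+:1]#[C:2]C(F)(F)F.CC(=O)N[CH:7]=[CH2:6]>>CC(=O)N[C@@H:7]1[N:4](C)[N:1]=[C:2](C(F)(F)F)[CH2:6]1`. The step drawn here, read from left to right, is a 1,3-dipolar cycloaddition of a nitrile imine to an alkene.

Take the two partners in turn. The left-hand molecule brings a chain of three atoms to the ring: N4, N1 and C2. N4 carries a methyl group and a formal negative charge. N1, in the middle of the chain, carries a formal positive charge and is joined to C2 by a triple bond as drawn. C2 carries the trifluoromethyl group, whose three fluorine atoms sit on the carbon next to it.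

The other molecule is an alkene with its double bond between C6 and C7. C6 is a methylene end, with two hydrogens and no other group. C7 has one hydrogen and an amide nitrogen, and that nitrogen bears a hydrogen and an acetyl group.

Now read across the arrow. The methylene end C6 meets C2, and C2-C6 forms. The substituted alkene carbon C7 meets the methylated nitrogen N4, and N4-C7 forms. These are the two new bonds, and no bond breaks. C2-N1 drops to a double bond, and C6-C7 drops to a single bond. N4 and N1 are joined by a single bond in both drawings, and the product carries no formal charge on either atom.

Each new bond links an end of the alkene to an end of the three-atom chain: C2, with its trifluoromethyl group, goes to the unsubstituted end, and N4, with its methyl group, goes to the end bearing the amide nitrogen. In the product, C2 stands double-bonded to N1, C6 is a methylene group between C2 and C7, and C7 is a stereocentre holding its hydrogen and the amide nitrogen.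

How far a bond has come means the share that it has made of its change in Wiberg bond order between the path's two ends; energies are electronic, at B3LYP-D3(BJ)/def2-SVP, in the gas phase, counted from the complex of the two partners. The step has a barrier of 8.1 kcal/mol and a reaction energy of -60.7 kcal/mol. At the saddle point C2-C6 measures 2.30 Å (bond order 0.24) and N4-C7 measures 2.61 Å (bond order 0.13). On the mean the two forming bonds have come 19% of their way at the saddle point; the 273 steps of its class computed alike show a median of 23%, eight of ten between 19% and 26%: this step lies at the lower edge of that span, within a point of its end. Of these steps the half with a reaction energy of -56.0 kcal/mol or under has its saddle points at a median of 22%, the other half at 25%: in this class the bonds have come less far at the saddle points of the more downhill steps; this step is of the more downhill half. Three classes, computed alike and ordered by their median reaction energies, each with that median and, behind it, the median of how far the bonds have come at its saddle points: this step's own class, 273 steps: -56.0 kcal/mol, 23%; 195 steps of the kind a rearrangement of an isocyanide to a nitrile: -19.3 kcal/mol, 61%; 333 steps of the kind a cheletropic loss of carbon monoxide from a cyclic ketone to a diene: +28.4 kcal/mol, 58%. In this step's class the bonds have come within 4 points of the class's median in eight of ten or more of the steps: so much to allow for on a next step of the class; less far the more downhill that next step is.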